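The starting molecule is a three-membered lactam ring whose quaternary ring carbon carries a methyl group and a primary amide group; the product is a five-membered ring holding one oxygen and one nitrogen, with an amino group and a methyl group on its two neighbouring carbons.

`C[C:4]1([C:7](N)=[O:3])N[C:9]1=O>>C[c:4]1[nH][c:9](=O)[o:3][c:7]1N`

Going by the drawing, C9-O3 forms and C9-C4 breaks, and the reacting atoms form a ring of four atoms at the transition state.

Atom by atom, the IAO charge, at B3LYP-D3(BJ)/def2-SVP, in e at the reactant end of the path, then at the transition state, then at the product end: O3 -0.49, -0.54, -0.33; C7 0.42, 0.37, 0.21; C4 0.00, -0.15, 0.05; C9 0.46, 0.57, 0.56.

C4 is the quaternary ring carbon that bears the methyl group and the amide group, and of the three places it is at the transition state that C4 is most negative: by 0.15 e against the reactant end of the path, by 0.20 e against the product end. C9 is the carbonyl carbon of the lactam, next to the ring nitrogen, and among the labelled atoms C9 has become more positive by 0.11 e on the way to the transition state, more than any other.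

Once more in the order reactant end of the path, transition state, product end, the bonds that change have these Wiberg orders (IAO basis, at B3LYP-D3(BJ)/def2-SVP): C9-O3 0.02, 0.24, 1.01; C9-C4 0.87, 0.24, 0.01; C7-O3 1.69, 1.39, 0.96; C7-C4 0.94, 1.24, 1.66.

C9-C4 is the carbon-carbon bond of the small ring, C9-O3 the link from the amide oxygen to the lactam carbonyl carbon, and among the bonds that form or break the one furthest along at the transition state is C9-C4, which breaks, at 74% of its change in bond order; the one least far along is C9-O3, which forms, at 23%.

A synchronicity of 1 would mean that the bonds that form or break (C9-O3 and C9-C4) have all gone through the same share of their change in bond order at the transition state; it is 0.47, and the bonds that only change their order are not counted in it.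

The Wiberg orders of an atom's own changing bonds, summed at the reactant end of the path, then at the transition state, then at the product end: C4 (C9-C4 and C7-C4): 1.81, 1.48, 1.67, with its lowest value at the transition state; C9 (C9-O3 and C9-C4): 0.89, 0.48, 1.02, with its lowest value at the transition state.

Lowest at the transition state, by 0.10 or more against both ends, in 95, neither lowest nor highest by that much in 5, highest in 0: that is how the sum of the orders of an atom's changing bonds stands in every 100 labelled atoms, in the steps computed for this set as this one was, that have two or more such bonds and are more negative at the transition state than at either end of the path; C4 is among the 95 with the lowest sum at the transition state.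

For the passage of the lactam carbonyl carbon from the ring carbon to the amide oxygen the calculation gives a barrier in electronic energy above the minimum at the reactant end of the path at ωB97M-V/def2-TZVP//B3LYP-D3(BJ)/def2-SVP in the gas phase that comes to 30.4 kcal/mol.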